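Methyl and cyclopropyl groups sit on the reacting carbon of one partner, and a trifluoromethyl group sits on each reacting carbon of the other, in the reaction `C/[C:8](C1CC1)=[S+:5]\[O-:2].FC(F)(F)[C:4]#[C:3]C(F)(F)F>>C[C@@:8]1(C2CC2)[S:5][O:2][C:3](C(F)(F)F)=[C:4]1C(F)(F)F`. The step drawn here, read from left to right, is a 1,3-dipolar cycloaddition of a sulfine (a thiocarbonyl oxide) to an alkyne. The sulfine `C/[C:8](C1CC1)=[S+:5]\[O-:2]` offers the chain C8, S5, O2: C8 is doubly bonded to S5, which bears a formal positive charge, and S5 is singly bonded to O2, which bears a formal negative charge. C8 holds no hydrogen, and the cyclopropyl ring is attached to it through one ring carbon. The alkyne `FC(F)(F)[C:4]#[C:3]C(F)(F)F` has the triple bond C4-C3, and each of these two carbons bears one trifluoromethyl group and no hydrogen. The molecule is symmetric as drawn, so its two ends are equivalent. Two bonds form in this step, both to the alkyne carbons: C8-C4 joins the carbon end of the sulfine to C4, and O2-C3 joins its oxygen end to C3. C8-S5 drops to a single bond, and C4-C3 drops to a double bond. S5-O2 is drawn as a single bond on both sides of the arrow. At the saddle point, C8, S5, O2, C3 and C4 make up a ring of five reacting atoms. The neutral product `C[C@@:8]1(C2CC2)[S:5][O:2][C:3](C(F)(F)F)=[C:4]1C(F)(F)F` contains a new five-membered ring of three carbons, one sulfur and one oxygen. C8 is now a stereocentre bearing the methyl group, the cyclopropyl group, S5 and C4, while C3 now bears O2. Counted from the separated molecules: electronic energies, gas phase, geometries from B3LYP-D3(BJ)/def2-SVP throughout. This step's barrier reads 3.4 kcal/mol at B3LYP-D3(BJ)/def2-SVP and 13.6 kcal/mol at B3LYP-D3(BJ)/def2-TZVP, a move by +10.2 kcal/mol. Its class, 511 steps computed alike, has a median of +8.2 kcal/mol for that change, with eight of ten from +6.9 kcal/mol to +9.8 kcal/mol: this step lies over the upper end of that span. The barrier at B3LYP-D3(BJ)/def2-SVP with the class's median added came within 1.6 kcal/mol of the barrier at B3LYP-D3(BJ)/def2-TZVP in eight of ten or more of these steps: allow for as much on a next step of the class. On this step itself 3.4 kcal/mol with the median added gives 11.6 kcal/mol, 2.0 kcal/mol from the 13.6 kcal/mol at B3LYP-D3(BJ)/def2-TZVP: outside that allowance.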